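The forecaster's first thought came from the two structures alone. They are these: `O=C(C(F)(F)F)[c:9]1[cH:5][cH:8][cH:12][c:10]([O:13][CH2:1][CH:3]=[CH2:2])[cH:7]1>>O=C(C(F)(F)F)[C:9]1=[CH:7][C:10](=[O:13])[C@@H:12]([CH2:2][CH:3]=[CH2:1])[CH:8]=[CH:5]1`.

As drawn, from left to right, this step is a Claisen-type [3,3]-sigmatropic rearrangement of an allyl vinyl or allyl aryl ether, sulfide or amine.

Which atoms take part? In the reactant the allyl chain C1, C3, C2 hangs on O13 through C1, and O13 stands on the ring carbon C10. C12 is a ring neighbour of C10. In the product C2 sits on C12, and C10 carries O13 as a carbonyl oxygen. C12-C2 forms and O13-C1 breaks. C10-O13 rises to a double bond. C1-C3 rises to a double bond, and C3-C2 drops to a single bond. The forecaster pictured the allyl group moving from O13 to C12 in a single cyclic shift.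

How should the transition state look? The forecaster reasoned that the product should lie above the reactant because the benzene ring is given up for a dienone. The forecaster concluded that the transition state should be central. The forecaster expected O13-C1 to be stretched strongly at that point. It expected C12-C2 to be still long.

How high should the barrier be? The trifluoroacetyl group stands on C9, para to C12. The forecaster reasoned that this group should draw electron density from C12. It concluded that the barrier should be a little above that of the plain allyl phenyl ether. The forecaster argued that the ordered cyclic arrangement should add an entropic cost to the free energy.

The calculation now takes up these questions one at a time, and the barrier comes first. For the energies, unless something else is named, barriers are counted from the reactant at its lowest located minimum and given in free energy (harmonic, 1 M), in the gas phase, at B3LYP-D3(BJ)/def2-SVP. The calculation returns a barrier of 33.0 kcal/mol at B3LYP-D3(BJ)/def2-TZVP//B3LYP-D3(BJ)/def2-SVP in the gas phase, in free energy (harmonic, 1 M), above the reactant at its lowest located minimum. A change of functional gives a barrier of 41.9 kcal/mol at M06-2X/def2-TZVP//B3LYP-D3(BJ)/def2-SVP in the gas phase, in free energy (harmonic, 1 M), above the reactant at its lowest located minimum. Another functional arrives at a barrier of 40.8 kcal/mol at ωB97M-V/def2-TZVP//B3LYP-D3(BJ)/def2-SVP in the gas phase, in free energy (harmonic, 1 M), above the reactant at its lowest located minimum. The reference value is a barrier of 35.3 kcal/mol at B3LYP-D3(BJ)/def2-SVP in the gas phase, in free energy (harmonic, 1 M), above the reactant at its lowest located minimum. The blind forecast of 34.0 kcal/mol for the barrier in free energy (harmonic, 1 M) above the reactant at its lowest located minimum at B3LYP-D3(BJ)/def2-SVP in the gas phase was 1.3 kcal/mol too low, which counts as a hit.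

What does a surrounding medium do to that climb? At B3LYP-D3(BJ)/def2-SVP, in electronic energy, a conductor-like polarizable continuum model of acetonitrile in place of the gas phase lowers the barrier, counted from the reactant at its lowest located minimum, by 2.2 kcal/mol. At B3LYP-D3(BJ)/def2-SVP, in electronic energy, a conductor-like polarizable continuum model of toluene in place of the gas phase lowers the barrier, counted from the reactant at its lowest located minimum, by 1.1 kcal/mol.

What of the other end of the step? Between the two ends the calculation places a reaction energy of 12.9 kcal/mol at B3LYP-D3(BJ)/def2-SVP in the gas phase, in free energy (harmonic, 1 M), between the reactant and the product, each at its lowest located minimum.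

How long is the forming bond? The optimised structures have C12-C2 at 1.57 Å at the product end of the path, against C12-C2 at 2.18 Å at the transition state. The forecast of 2.20 Å for C12-C2 was 0.02 Å too long, which counts as a hit.

And the breaking bond? The carbon-oxygen distance starts from O13-C1 at 1.42 Å at the reactant end of the path and stands at O13-C1 at 2.15 Å at the transition state. The forecast of 1.95 Å for O13-C1 was 0.20 Å too short.

What has happened to the other bonds at the saddle point? For this question, by bond order is meant the Wiberg bond order in the IAO basis, by charge the IAO charge. The carbonyl bond and the allyl chain show a bond order of 1.46 for C10-O13 at the transition state, a bond order of 1.53 for C1-C3 and a bond order of 1.41 for C3-C2. Around C10 and C12 the ring has a bond order of 1.17 for C12-C10, a bond order of 1.18 for C10-C7 and a bond order of 1.24 for C12-C8. Across the ring stand a bond order of 1.61 for C8-C5 and a bond order of 1.52 for C9-C7.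

What do the two ends of the breaking bond carry? O13 has a charge of -0.33 e on O13 at the reactant end of the path and a charge of -0.44 e on O13 at the transition state. C1 has a charge of -0.04 e on C1 at the reactant end of the path and a charge of -0.15 e on C1 at the transition state.

How far have the two bonds of the shift itself come? The transition state has a bond order of 0.39 for C12-C2 and a bond order of 0.28 for O13-C1. C12-C2 stands at 41% of its change in bond order, and O13-C1 stands at 71% of its change in bond order. The two forming and breaking bonds have made 56% of their change in bond order on average. At the transition state, O13-C1 is further along than C12-C2. On the sequence, along the path O13-C1 changes before C12-C2. In outline, along the path the bonds change in one stage. The blind forecast that the transition state would be central holds: the transition state is central.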